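How do these two molecules join into a ring, and how high is the barrier on the way?

Let us take it slowly and start at the reactant end of the path, with the structures as drawn: `C[N+:2](=[CH2:4])[CH2-:8].C[C:7](C)=[CH:6]CC#N>>C[N:2]1[CH2:4][C:7](C)(C)[C@H:6](CC#N)[CH2:8]1`. As drawn, from left to right, this step is a 1,3-dipolar cycloaddition of an azomethine ylide to an alkene.

Look at the left partner, `C[N+:2](=[CH2:4])[CH2-:8]`. Its nitrogen N2 carries a methyl group and the formal positive charge. N2 is double-bonded to the methylene carbon C4 and single-bonded to C8, a second methylene carbon with the formal negative charge. The other partner, `C[C:7](C)=[CH:6]CC#N`, has its double bond between C7 and C6. C7 carries two methyl groups, and C6 carries one hydrogen and the cyanomethyl group.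

Now read the right side, `C[N:2]1[CH2:4][C:7](C)(C)[C@H:6](CC#N)[CH2:8]1`. The formal charges are gone. C4 is bonded to C7 and C8 is bonded to C6: two bonds form, C4-C7 and C8-C6. They close a ring of five atoms: N2, C4, C7, C6 and C8. C4-N2 drops to a single bond, and C7-C6 drops to a single bond. The transition state in this calculation has the endo shape, with the cyanomethyl group as the reference group.

Two conventions hold for what comes: unless something else is named, an energy here is an electronic energy at B3LYP-D3(BJ)/def2-SVP in the gas phase and a barrier is counted from the complex of the two partners, and bond orders are Wiberg bond orders in the IAO basis.

Three things are open: where on the path the transition state lies, how high it stands, and how far the new bonds have come there. Take the atoms C4, C7, C8 and C6 and see where they stand on the path. 25% into the stretch of the path in which the bonds change, the electronic energy at B3LYP-D3(BJ)/def2-SVP in the gas phase stands at 4.0 kcal/mol above the complex of the two partners; C4-C7 is 2.58 Å long (bond order 0.16), C8-C6 is 2.67 Å long (0.15).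

Where does the transition state lie? The transition state lies at 36% of the stretch of the path in which the bonds change.

What do C4-C7 and C8-C6 look like at that point? 36% into the stretch of the path in which the bonds change, the electronic energy at B3LYP-D3(BJ)/def2-SVP in the gas phase stands at 4.7 kcal/mol above the complex of the two partners; C4-C7 is 2.42 Å long (bond order 0.26), C8-C6 is 2.53 Å long (0.24).

How high does that point stand? This step has a barrier that comes to 4.7 kcal/mol above the complex of the two partners, in electronic energy at B3LYP-D3(BJ)/def2-SVP in the gas phase. Beside it stands a barrier that comes to 7.1 kcal/mol above the complex of the two partners, in electronic energy at ωB97M-V/def2-TZVP//B3LYP-D3(BJ)/def2-SVP in the gas phase.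

How far have the two forming bonds come at the transition state? Early or late is judged here by the bond orders: on average the two forming bonds have come 25% of their way at the transition state (early under 40%, late over 60%), which makes it early; the place on the way, in per cent of the stretch, is a second measure. Along the path the bonds change in one stage.

Beyond the transition state, the atoms to watch are still C4, C7, C8 and C6. 77% into the stretch of the path in which the bonds change, the electronic energy at B3LYP-D3(BJ)/def2-SVP in the gas phase stands at 19.9 kcal/mol below the complex of the two partners; C4-C7 is 1.87 Å long (bond order 0.80), C8-C6 is 2.00 Å long (0.77). The path goes on beyond the point at 77% of that stretch: the energy there is still 40.0 kcal/mol above the minimum at the product end of the path. The step has a -59.9 kcal/mol reaction energy between the minima at the two ends of the path, in electronic energy at B3LYP-D3(BJ)/def2-SVP in the gas phase.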